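`C1C[N+:9]([O-:8])=[CH:2]C1.C/[CH:4]=[CH:3]/C(F)(F)F`

I start with the drawing. C3 carries the trifluoromethyl group. C4 carries a methyl group, and C3 and C4 are joined by a double bond. C2 is a ring carbon with one hydrogen, double-bonded to N9. N9 bears the positive charge and O8, which bears the negative one. C2 and N9 both belong to a five-membered ring.

I write the step down: `C1C[N+:9]([O-:8])=[CH:2]C1.C/[CH:4]=[CH:3]/C(F)(F)F>>C[C@@H:4]1[C@H:2]2CCC[N:9]2[O:8][C@H:3]1C(F)(F)F`.

The step drawn here, read from left to right, is a 1,3-dipolar cycloaddition of a nitrone to an alkene.

Two bonds form: C2-C4 and O8-C3. C2-N9 drops to a single bond, and so does C4-C3. The product gains a second five-membered ring, made of N9, O8, C3, C4 and C2. I commit to that reading.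

What would one expect from these structures alone? The forecaster reasoned that the trifluoromethyl group would withdraw electron density from the alkene. It reasoned that C2 should then prefer the remote alkene carbon C4, but this is probably mistaken, since an electron-poor C4 would usually prefer the nitrone's nucleophilic end, O8. The forecaster expected the methyl on C4 to add some cost to the approach. The forecaster judged that these two effects should fix the height of the barrier. For the whole step, the forecaster reasoned that trading two pi bonds for two sigma bonds should pay well. It expected the new ring to cost only a small amount. It expected compression among the methyl, the trifluoromethyl group and the ring hydrogens to trim the gain a little.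

Now I need a convention. The setting, unless another is named: electronic energy, ωB97M-V/def2-TZVP//B3LYP-D3(BJ)/def2-SVP, the gas phase, with a barrier measured from the separated molecules.

I begin with the bare saddle point, which stands at a barrier of 12.7 kcal/mol in electronic energy above the separated molecules at ωB97M-V/def2-TZVP//B3LYP-D3(BJ)/def2-SVP in the gas phase.

The blind forecast of 16.0 kcal/mol for the barrier in electronic energy above the separated molecules at ωB97M-V/def2-TZVP//B3LYP-D3(BJ)/def2-SVP in the gas phase proved 3.3 kcal/mol too high.

Next I take zero-point energy and arrive at a barrier of 14.2 kcal/mol in electronic energy with zero-point energy above the separated molecules at ωB97M-V/def2-TZVP//B3LYP-D3(BJ)/def2-SVP in the gas phase.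

Enthalpy comes after that, with a barrier of 13.5 kcal/mol in enthalpy above the separated molecules at ωB97M-V/def2-TZVP//B3LYP-D3(BJ)/def2-SVP in the gas phase.

Free energy is the next kind, and the calculation places the saddle point at a barrier of 28.0 kcal/mol in free energy (harmonic, 1 atm) above the separated molecules at ωB97M-V/def2-TZVP//B3LYP-D3(BJ)/def2-SVP in the gas phase.

The treatment of low modes after Grimme gives each vibration an entropy between that of a harmonic oscillator and that of a free rotor, closer to the rotor the softer the vibration, while zero-point energy and enthalpy stay harmonic.

With that treatment I write down a barrier of 28.5 kcal/mol in free energy (low modes after Grimme, 1 atm) above the separated molecules at ωB97M-V/def2-TZVP//B3LYP-D3(BJ)/def2-SVP in the gas phase.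

The last switch is the standard state, and I note a barrier of 26.1 kcal/mol in free energy (harmonic, 1 M) above the separated molecules at ωB97M-V/def2-TZVP//B3LYP-D3(BJ)/def2-SVP in the gas phase.

The same switch on the Grimme treatment brings a barrier of 26.6 kcal/mol in free energy (low modes after Grimme, 1 M) above the separated molecules at ωB97M-V/def2-TZVP//B3LYP-D3(BJ)/def2-SVP in the gas phase.

Now I go where the step leads.

The path ends at a reaction energy of -23.9 kcal/mol in electronic energy between the minima at the two ends of the path at ωB97M-V/def2-TZVP//B3LYP-D3(BJ)/def2-SVP in the gas phase.

The geometry method has a reaction energy of -17.2 kcal/mol in electronic energy between the minima at the two ends of the path at B3LYP-D3(BJ)/def2-SVP in the gas phase.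

The separate molecules give a reaction energy of -32.9 kcal/mol in electronic energy between the separate, relaxed molecules of the two sides at ωB97M-V/def2-TZVP//B3LYP-D3(BJ)/def2-SVP in the gas phase.

The blind forecast of -28.0 kcal/mol for the reaction energy in electronic energy between the separate, relaxed molecules of the two sides at ωB97M-V/def2-TZVP//B3LYP-D3(BJ)/def2-SVP in the gas phase proved 4.9 kcal/mol too high.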